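The groups at the reacting atoms can be read straight off the drawing: `COC(=O)C[C:3](=[O:1])[CH:5]=[C:6]=[O:4].[CH2:2]=[O:10]>>COC(=O)C[C:3]1=[CH:5][C:6](=[O:4])[O:10][CH2:2][O:1]1`.

As drawn, from left to right, this step is a [4+2] cycloaddition of an alpha-oxoketene with a carbonyl compound to a 1,3-dioxin-4-one.

In `COC(=O)C[C:3](=[O:1])[CH:5]=[C:6]=[O:4]`, C3 is a ketone carbon: O1 is its carbonyl oxygen, and it carries a methylene group that leads on to a methyl ester. Its other neighbour is C5, a carbon with one hydrogen, double-bonded to the ketene carbon C6, which holds O4. The partner, `[CH2:2]=[O:10]`, is formaldehyde: C2 carries two hydrogens and no carbon group, and O10 is its carbonyl oxygen. The right side is one molecule, `COC(=O)C[C:3]1=[CH:5][C:6](=[O:4])[O:10][CH2:2][O:1]1`, a ring of six atoms, two of them oxygen. Two bonds are new: O1-C2 forms, and C6-O10 forms. No pair of atoms bonded on the left is parted on the right. C2-O10 drops to a single bond, O1-C3 drops to a single bond, and C5-C6 drops to a single bond, while C3-C5 rises to a double bond. C2 ends as a methylene carbon between two oxygens, and C6 ends as the carbonyl carbon of a ring ester.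

Each reaction energy is taken between the separate, relaxed molecules of the two sides; one set of geometries, optimised at B3LYP-D3(BJ)/def2-SVP, serves both levels; the energies are electronic, in the gas phase.

The reaction energy of this step is -31.6 kcal/mol at B3LYP/def2-SVP, -35.4 kcal/mol at B3LYP-D3(BJ)/def2-SVP; that is a shift of -3.8 kcal/mol.

Among the 473 steps counted for this class, the shift has a median of -6.1 kcal/mol, eight of ten from -7.6 kcal/mol to -4.3 kcal/mol; among those counted, this step lies over that span.

With a further step of this class in hand, the estimate of the reaction energy at B3LYP-D3(BJ)/def2-SVP is the value at B3LYP/def2-SVP less 6.1 kcal/mol; 1.8 kcal/mol is the margin, that span's farthest reach from its median; such a margin covers the move from one level to the other and says nothing of the error left at the second.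

Applied to this step, the rule turns -31.6 kcal/mol into -37.7 kcal/mol (less 6.1 kcal/mol); at B3LYP-D3(BJ)/def2-SVP the calculation gives -35.4 kcal/mol, a gap of 2.3 kcal/mol, outside the margin.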